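In `C[C:3]1=[CH:6][CH2:1][S:2](=O)(=O)[CH2:9][CH:10]=[C:8]1c1ccncc1>>C/[C:3]([CH:6]=[CH2:1])=[C:8](\c1ccncc1)[CH:10]=[CH2:9].O=[S:2]=O`, which bonds have to be made and broken, and what does the barrier come to?

C1-S2 and C9-S2 are the two bonds that break, and the drawing holds no bond between atoms that were apart in the reactant. The step drawn here, read from left to right, is a cheletropic loss of sulfur dioxide from a 2,7-dihydrothiepine 1,1-dioxide to a hexa-1,3,5-triene whose middle double bond is cis along the chain. In the triene that forms, the chain runs cis through the middle double bond, so the two other groups on that bond, one of them a methyl group, stand cis to each other; whether the bond is labelled E or Z depends only on the priority ranks of its groups.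

Start with the reactant, a seven-membered ring in which S2 stands between C1 and C9 and carries two doubly bonded oxygen atoms. C1 and C9 are methylene carbons, each with two hydrogens. The carbon path between them runs through C6, C3, C8 and C10. C6 and C10 each bear one hydrogen, C3 bears a methyl group, and C8 bears a pyridine ring, joined through the ring carbon opposite the nitrogen. The reactant has its carbon-carbon double bonds at C6-C3 and C8-C10. C6-C3 drops to a single bond in the triene, and C8-C10 drops to a single bond as well. C3-C8, drawn single in the reactant, rises to a double bond, with the methyl group at one end and the pyridine ring at the other. C1-C6 rises to a double bond, and C10-C9 rises to a double bond, so each methylene carbon becomes a terminal carbon of the open chain. S2 leaves with its two oxygen atoms as a separate molecule of sulfur dioxide.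

Every barrier here is an electronic energy at B3LYP-D3(BJ)/def2-SVP; the geometries are those optimised in the gas phase, and a solvent model enters by single-point energies on them; a barrier is counted from the reactant at its lowest located minimum. In the gas phase this step's barrier is 23.3 kcal/mol; in a conductor-like polarizable continuum model of toluene it is 24.0 kcal/mol; the shift with the change of medium is +0.7 kcal/mol. In the class as counted, 137 steps, the barrier shifts by a median of +0.6 kcal/mol, in eight of ten steps by +0.1 kcal/mol to +0.8 kcal/mol; this step belongs to those counted and lies within that span. Should a further step of the class come up, the barrier in the conductor-like model of toluene is estimated as the one in the gas phase plus 0.6 kcal/mol; the margin that goes with the estimate is 0.5 kcal/mol (so far does the span reach from its median); the margin speaks of the shift alone and leaves open whether the continuum model is right; with 0.5 kcal/mol of margin on 0.6 kcal/mol, eight cases of ten share the sign of the shift, while its size runs from +0.1 kcal/mol to +0.8 kcal/mol. This step's barrier by the rule is 23.3 kcal/mol plus 0.6 kcal/mol, which is 23.9 kcal/mol; the calculation in the conductor-like model of toluene gives 24.0 kcal/mol, and that leaves 0.1 kcal/mol, inside the margin; with nothing added the gap would be 0.7 kcal/mol. With the geometries unchanged, a better level, ωB97M-V/def2-TZVP, gives this step a gas-phase barrier of 40.1 kcal/mol.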